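In `C[Si](C)(C)[N:9]=[N+:5]=[N-:4].C1[CH:1]=[CH:3]1>>C[Si](C)(C)[N:9]1[N:5]=[N:4][C@@H:3]2C[C@H:1]12`, the bonds to be made are N9-C1 and N4-C3, while N9-N5 and C1-C3 each drop to a single bond. As drawn, from left to right, this step is a 1,3-dipolar cycloaddition of an azide to an alkene. No bond breaks outright, and every atom of the two molecules stays in the product.

The first molecule is trimethylsilyl azide, `C[Si](C)(C)[N:9]=[N+:5]=[N-:4]`. Its silicon atom carries three methyl groups and is bonded to N9, one end of an unbranched chain of three nitrogen atoms: N9, N5 and N4. As drawn, double bonds join N9 to N5 and N5 to N4; the middle atom N5 bears the formal positive charge, and the terminal atom N4 bears the formal negative charge. The second molecule is cyclopropene, `[CH:3]1=[CH:1]C1`, a three-membered ring of C1, C3 and a methylene carbon. C1 and C3 are the two alkene carbons. Each bears one hydrogen and is bonded to the methylene carbon, and neither carries a further substituent.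

The two ends of the nitrogen chain, N9 and N4, are the atoms that take up new partners: the silylated end N9 bonds to C1, and the terminal atom N4 bonds to C3. The middle atom N5 acquires no new partner. N5-N4 is drawn as a double bond in both the azide and the product.

The product has a new ring through N9, N5, N4, C3 and C1, and this ring shares C1-C3 with the three-membered ring. N9 now bears silicon, N5 and C1, N4 bears N5 and C3, and the formal charges of the azide are gone. C1 and C3 each keep their hydrogen and are drawn as stereocentres.

Both barriers count from the separated molecules, at B3LYP-D3(BJ)/def2-SVP, with geometries and harmonic frequencies of that level, as ideal gases at 298.15 K and 1 atm each; in this class two molecules meet at the saddle point. A Gibbs free energy of activation adds to the electronic barrier the changes in zero-point energy, thermal enthalpy and, times minus the temperature, entropy. A correction of +13.0 kcal/mol leads from 10.8 kcal/mol in electronic energy to 23.8 kcal/mol in free energy. The entropy term alone comes to +12.6 kcal/mol: at the saddle point two molecules move as one unit, and free motion has turned into vibration. Over 470 counted reactions of the class: a median of +13.9 kcal/mol, +12.9 kcal/mol to +15.1 kcal/mol for four in five; here it lies inside that range. Among these reactions a correction of +13.9 kcal/mol brought the electronic barrier to the one in free energy, within a margin of 1.2 kcal/mol, in at least four cases in five. Here: 24.7 kcal/mol by the sum, 23.8 kcal/mol by the calculation: 0.9 kcal/mol apart, inside the margin.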